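The 4-methylphenyl member: `Cc1ccc([C:4]2=[CH:9][O:3][C:6]2(C)C)cc1>>Cc1ccc([C:4]([CH:9]=[O:3])=[C:6](C)C)cc1`. The propanoyl member: `CCC(=O)[C:4]1=[CH:9][O:3][C:6]1(C)C>>CCC(=O)[C:4]([CH:9]=[O:3])=[C:6](C)C`.

The pair shown is made of two reactions of a single class: each time, from left to right as drawn, a four-electron ring opening of a 2H-oxete.

One group separates the two structures: the group on C4 is 4-methylphenyl in the 4-methylphenyl member and propanoyl in the propanoyl member. On the left-hand side of each reaction stands a four-membered ring of one oxygen and three carbons. Its atoms are O3, C9, C4 and C6 in that order, and the double bond of the ring lies between C4 and C9. On the right-hand side the ring is gone and an open chain stands in its place. For both members, the O3-C6 bond breaks, and no bond appears between atoms that were unconnected on the left. O3-C9 rises to a double bond, C4-C6 rises to a double bond, and C9-C4 drops to a single bond. O3 ends the chain as the oxygen of a carbon-oxygen double bond. The changed group sits on C4 on both sides, directly on an atom whose bonds change. In the propanoyl member the atom bound to C4 is the carbonyl carbon of the group, and its ethyl end lies further off. In the 4-methylphenyl member a ring carbon of the group is bound to C4, and the methyl group stands further off, at the opposite position of that ring.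

Only the level changes; the reaction energies stay electronic and in the gas phase; at neither level is a structure relaxed again: reactants and products stand as optimised at B3LYP-D3(BJ)/def2-SVP; one definition serves both members: right-hand side less left-hand side, taken between the reactant and the product, each at its lowest located minimum; lower means more negative or less positive, and a lower member is named only where the two differ by more than 1.0 kcal/mol.

The reaction energies at B3LYP-D3(BJ)/def2-SVP are -19.3 kcal/mol (the 4-methylphenyl member) and -16.0 kcal/mol (the propanoyl member); the difference comes to 3.3 kcal/mol, and the lower value belongs to the 4-methylphenyl member.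

At B3LYP-D3(BJ)/def2-TZVP, -20.3 kcal/mol is computed as the reaction energy of the 4-methylphenyl member, -16.6 kcal/mol as that of the propanoyl member; the 4-methylphenyl member's reaction energy is the lower of the two, by 3.7 kcal/mol.

Subtracting the 4-methylphenyl member's reaction energy from the propanoyl member's gives the energy of a formal exchange: the propanoyl member's reaction forwards, the 4-methylphenyl member's backwards.

Putting B3LYP-D3(BJ)/def2-TZVP in place of B3LYP-D3(BJ)/def2-SVP shifts the 4-methylphenyl member's reaction energy by -1.0 kcal/mol and the propanoyl member's by -0.6 kcal/mol; the difference was +3.3 kcal/mol and becomes +3.7 kcal/mol: a change of 0.4 kcal/mol.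

From 263 reactions of this class 367 pairs were formed and counted: one reaction energy shifts by 0.9 kcal/mol and a pair's difference by 0.6 kcal/mol (median sizes); in eight pairs out of ten the difference changes by 1.2 kcal/mol at most; a lower member can be named at B3LYP-D3(BJ)/def2-SVP in 302 pairs: at B3LYP-D3(BJ)/def2-TZVP the same member is lower in 285, the other in none, and the call is too close in 17; this pair is one of the pairs counted for the class.

For one more pair from the class, the difference at B3LYP-D3(BJ)/def2-TZVP can be put equal to the one at B3LYP-D3(BJ)/def2-SVP, a rule that is off by 1.2 kcal/mol or less eight times out of ten; in 285 of the 302 ranked pairs the lower member stays the same; single reaction energies are shifted more, but less than twice as much: 0.9 kcal/mol against 0.6 kcal/mol in the median; the 1.2 kcal/mol reflects how the differences scatter, not how accurate either level is.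

For this pair the rule is off by 0.4 kcal/mol, a miss within the 1.2 kcal/mol that covers eight pairs in ten; and the 4-methylphenyl member keeps the lower reaction energy from B3LYP-D3(BJ)/def2-SVP to B3LYP-D3(BJ)/def2-TZVP.

How often such an estimate holds was counted on some computed cases of the class; for further cases it may hold less often.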